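`C[N:7]1C[C:1]1([OH:6])[CH:10]=[O:2].C=[CH2:4]>>C=[CH:4][N:7](C)C[C:1](=[O:6])[CH2:10][OH:2]` Of the bonds that form or break, has the new bond between the ring nitrogen of the aziridine and a carbon of ethene come furthest at the transition state?

As drawn, an aziridine with a methyl group on nitrogen bears a hydroxyl group and an aldehyde group on one ring carbon, and it meets ethene; the product is an open-chain vinyl amine with a ketone and a primary alcohol. C10-H4, N7-C4 and O2-H6 form, while C4-H4, N7-C1 and O6-H6 break. In the optimised structures at the reactant end of the path the two partners lie side by side in one complex.

The Wiberg bond orders (IAO basis, at B3LYP-D3(BJ)/def2-SVP) of the bonds that change, each at the reactant end of the path, at the transition state and at the product end: C10-H4 0.00, 0.25, 0.90; N7-C4 0.01, 0.86, 1.17; O2-H6 0.05, 0.09, 0.81; C4-H4 0.96, 0.63, 0.00; N7-C1 0.90, 0.71, 0.05; O6-H6 0.81, 0.75, 0.05; C1-O6 1.02, 1.11, 1.83; C10-O2 1.89, 1.54, 1.02. N7-C4 joins the ring nitrogen to the ethene carbon, O2-H6 joins the aldehyde oxygen to the hydroxyl hydrogen, and at the transition state N7-C4, which forms, has gone through 73% of its change in bond order, the most among the bonds that form or break, and O2-H6, which forms, through 6%, the least. Over the bonds that form or break (C10-H4, N7-C4, O2-H6, C4-H4, N7-C1 and O6-H6), and not over those that only change their order, the synchronicity at the transition state comes to 0.64; at 1 all of them would have gone through the same share of their change in bond order.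

In e, and once more in the order reactant end of the path, transition state, product end, the named atoms bear these IAO charges, at B3LYP-D3(BJ)/def2-SVP: H4 0.13, 0.06, 0.15; C4 -0.28, -0.10, -0.03; N7 -0.28, -0.02, -0.15; C1 0.25, 0.27, 0.35; O6 -0.52, -0.48, -0.40; H6 0.35, 0.36, 0.34; O2 -0.38, -0.50, -0.53; C10 0.25, 0.09, -0.07. N7 is the nitrogen of the three-membered ring, placed between its methyl group, the ring methylene and C1, and N7 is more positive at the transition state than at either end of the path: by 0.26 e than at the reactant end, by 0.13 e than at the product end. C10 is the aldehyde carbon, bonded to C1 and doubly to O2, and among the named atoms C10 has become more negative by 0.16 e on the way to the transition state, more than any other. The Wiberg orders of an atom's own changing bonds, summed at the reactant end of the path, then at the transition state, then at the product end: N7 (N7-C4 and N7-C1): 0.91, 1.57, 1.22, with its highest value at the transition state; C10 (C10-H4 and C10-O2): 1.89, 1.79, 1.92, with its lowest value at the transition state. Where a labelled nitrogen or oxygen atom with two or more changing bonds is more positive at the transition state than at either end of the path, the sum of these bonds' orders is highest at the transition state, by 0.10 or more against both ends, in 97 of every 100 such atoms in the steps computed for this set as this one was, neither highest nor lowest by that much in 2, and lowest in 1; N7 belongs to the 97 with the highest sum at the transition state.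

For this step, in which the reacting atoms form a ring of eight atoms at the transition state, the calculation gives a barrier of 60.5 kcal/mol in electronic energy above the separated molecules at ωB97M-V/def2-TZVP//B3LYP-D3(BJ)/def2-SVP in the gas phase.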